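`F[C:1](=[CH2:5])[CH:9]=[O:2].C1C[CH:3]=[CH:6]1>>F[C:1]1=[CH:9][O:2][C@@H:3]2CC[C@@H:6]2[CH2:5]1`

`Cl[C:1](=[CH2:5])[CH:9]=[O:2].C1C[CH:3]=[CH:6]1>>Cl[C:1]1=[CH:9][O:2][C@@H:3]2CC[C@@H:6]2[CH2:5]1`

As drawn, from left to right, either reaction is a hetero-Diels-Alder reaction of a heterodiene with an alkene.

The single change between the two structures is the halogen on C1: the fluoro member carries a fluorine atom there, the chloro member a chlorine atom. In each member this halogen-bearing aldehyde supplies the heterodiene, the chain C5, C1, C9, O2, with a methylene end at C5 and the aldehyde oxygen at O2. The alkene partner is cyclobutene, whose C6-C3 double bond lies in a four-membered ring. C5-C6 forms and O2-C3 forms, so a six-membered ring closes. C5-C1, C9-O2 and C6-C3 each drop to a single bond, and C1-C9 rises to a double bond. C1 is in neither new bond; it is the direct neighbour of C5, which forms one. Each product is bicyclic: the new ring, holding O2 and the C1-C9 double bond with the halogen on C1, shares C6-C3 with the four-membered ring.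

The zero of both barriers is the separated molecules; the numbers compared are barriers at B3LYP-D3(BJ)/def2-SVP in the gas phase; both kinds of energy rest on the geometries computed at B3LYP-D3(BJ)/def2-SVP, and the harmonic frequencies are computed there too; which barrier is the lower is said only for gaps over 1.0 kcal/mol; the zero-point-corrected energy is the electronic energy plus the zero-point energy of the harmonic vibrations.

In electronic energy the barrier is 15.3 kcal/mol for the fluoro member and 12.9 kcal/mol for the chloro member; between the two lies a gap of 2.4 kcal/mol, the chloro member being the lower.

In the zero-point-corrected energy the calculation gives 17.1 kcal/mol for the fluoro member and 14.7 kcal/mol for the chloro member; the gap is 2.4 kcal/mol, and the lower barrier is the chloro member's.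

Between electronic energy and the zero-point-corrected energy the two barriers move by +1.8 kcal/mol (the fluoro member) and +1.8 kcal/mol (the chloro member): taken as the chloro member's barrier less the fluoro member's, the gap is -2.4 kcal/mol before the change and after, the same to the tenth.

Over 110 counted pairs, made of 138 reactions of this class, 1.7 kcal/mol is the median size of a barrier's move and 0.2 kcal/mol that of a gap's; eight of ten gaps move by 0.2 kcal/mol or less; counted over the 65 pairs whose gap is called in electronic energy: the same order in the zero-point-corrected energy in 64, the other order in none, too close to call in 1; this pair is one of those counted.

For a further pair of this class, the gap in electronic energy stands for the gap in the zero-point-corrected energy, give or take 0.2 kcal/mol in eight cases of ten; the barriers themselves move at least twice as far: 1.7 kcal/mol in the median against 0.2 kcal/mol; none of these numbers says how accurate the harmonic treatment is.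

This pair's own move of the gap, 0.0 kcal/mol, lies within the 0.2 kcal/mol that covers eight cases of ten; the order of the two holds, with the chloro member the lower in electronic energy as in the zero-point-corrected energy.

How often such an estimate holds was counted on some computed cases of the class; for further cases it may hold less often.

With the geometries unchanged, a better level, ωB97M-V/def2-TZVP, gives electronic barriers of 22.4 kcal/mol for the fluoro member and 19.5 kcal/mol for the chloro member.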